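`CCC[CH2:3][OH:9].COC[CH:7]=[O:1]>>CCC[CH:3]=[O:9].COC[CH2:7][OH:1]`

`c1coc([CH2:3][OH:9])n1.COC[CH:7]=[O:1]>>c1coc([CH:3]=[O:9])n1.COC[CH2:7][OH:1]`

As drawn, from left to right, either reaction is an uncatalysed transfer of two hydrogens from an alcohol to a carbonyl group.

Common to both reactions is the aldehyde, methoxyacetaldehyde, `COC[CH:7]=[O:1]`, in which the carbonyl carbon C7 is double-bonded to O1 and carries a methoxymethyl chain. Also common is the reacting part of the alcohol: the carbinol carbon C3 bears H3 and O9, and O9 bears H9. In both reactions two bonds form, H3-C7 and H9-O1, and two break, H3-C3 and O9-H9. As drawn, C3-O9 rises to a double bond and C7-O1 drops to a single bond. The one group that is changed is the substituent on C3, directly on the carbon whose bond to H3 breaks. In the propyl member it is an unbranched three-carbon chain, and the alcohol is butanol, `CCCCO`. In the oxazol-2-yl member the group is a five-membered oxazole ring, attached through the ring carbon that lies between its oxygen and its nitrogen; the alcohol is `OCc1ncco1`. The propyl member yields butanal, `CCCC=O`, and the oxazol-2-yl member yields the oxazole aldehyde, `O=Cc1ncco1`. Both reactions also yield methoxyethanol, `COCCO`.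

At 1.0 kcal/mol or less a gap counts as too close to call; both kinds of energy are asked on one set of geometries, optimised at B3LYP-D3(BJ)/def2-SVP, with the harmonic frequencies from there; a barrier means, for both members, the height above the separated molecules; the barriers are told at B3LYP-D3(BJ)/def2-SVP, in the gas phase, all of them; to get the zero-point-corrected energy, the harmonic vibrations' zero-point energy is added to the electronic energy.

For the propyl member the barrier in electronic energy is 16.8 kcal/mol, for the oxazol-2-yl member it is 17.6 kcal/mol, a gap of 0.8 kcal/mol: too close to call.

In the zero-point-corrected energy the calculation gives 14.2 kcal/mol for the propyl member and 15.3 kcal/mol for the oxazol-2-yl member: the propyl member has the lower one, by 1.1 kcal/mol.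

From electronic energy to the zero-point-corrected energy the propyl member's barrier moves by -2.6 kcal/mol and the oxazol-2-yl member's by -2.3 kcal/mol; with its sign, as the oxazol-2-yl member's barrier less the propyl member's, the gap reads +0.8 kcal/mol and then +1.1 kcal/mol: a move of 0.3 kcal/mol.

Taking the counted pairs of the class together, 250 pairs of 226 reactions, the sizes of the moves have these medians: 2.5 kcal/mol for a barrier, 0.2 kcal/mol for a gap; for eight of ten gaps the move is 0.3 kcal/mol or less; the order that is called in electronic energy, in 136 pairs, stands in the zero-point-corrected energy in 118, is turned round in none and is too close to call in 18; the count holds this pair too.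

Turning to a further pair of the class, carry the gap over from electronic energy to the zero-point-corrected energy unchanged and allow 0.3 kcal/mol, which covers eight cases of ten; against a gap's 0.2 kcal/mol, a barrier's own median move is 2.5 kcal/mol: twice as much or more; the 0.3 kcal/mol comes from the spread of the gaps' moves and holds nothing of the error of the harmonic treatment.

The gap of this pair moves by 0.3 kcal/mol, which lies within the 0.3 kcal/mol of eight in ten; and an order that cannot be called in electronic energy is called in the zero-point-corrected energy: the lower barrier is the propyl member's.

How often such an estimate holds was counted on some computed cases of the class; for further cases it may hold less often.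

The electronic barriers are better taken from ωB97M-V/def2-TZVP, which on the same geometries gives 25.0 kcal/mol for the propyl member and 28.2 kcal/mol for the oxazol-2-yl member. By those values the propyl member has the lower barrier.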